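Notes to self on this one: `O=[N+]([O-])c1ccc([C:4]2=[CH:9][C@H:3]3[O:1][C:2](=O)[C@:11]2(C(F)(F)F)[CH:6]=[CH:8]3)cc1>>O=[C:2]=[O:1].O=[N+]([O-])c1ccc(-[c:4]2[c:11](C(F)(F)F)[cH:6][cH:8][cH:3][cH:9]2)cc1`. Reading the reactant as drawn, C11 carries the trifluoromethyl group and has no hydrogen; it is a quaternary carbon, bonded as well to C2, C4 and C6. Next to it, C4 carries the nitrophenyl ring, with the nitro group para to the point of attachment, and C4 is double-bonded to C9. C2, the other neighbour of C11 that matters here, is a carbonyl carbon, single-bonded to the ring oxygen O1. O1 is bonded to C3, a carbon with one hydrogen, and C3 is also joined to C9 and C8. C8 is double-bonded to C6, and C6, C8 and C9 each carry one hydrogen. Three chains of atoms join C3 to C11: C9 and C4, C8 and C6, O1 and C2. The reaction removes the third chain: C11-C2 breaks and C3-O1 breaks, O1-C2 rises to a double bond, and C2 leaves with O1 and its carbonyl oxygen as carbon dioxide. New in the other product is a benzene ring made of C3, C9, C4, C11, C6 and C8, where C11 now bears the trifluoromethyl group as its one substituent and C3 bears its hydrogen. Of this reaction's class 30 reactions are computed by us and summarised on a card (the numbers of one class's reactions, counted together); each is, as drawn, a retro-Diels-Alder loss of carbon dioxide from the bicyclic adduct of a 2-pyrone and an alkyne; these reactions all start from the adduct of a 2-pyrone with one group at position 3, and a terminal alkyne; they have 16 to 22 non-hydrogen atoms in all. All energies here are electronic, at ωB97M-V/def2-TZVP//B3LYP-D3(BJ)/def2-SVP in the gas phase, and a barrier is measured from the minimum at the reactant end of the path. 18.9 kcal/mol is the card's median barrier, and 17.3 kcal/mol to 20.0 kcal/mol holds eight of ten of its barriers. Estimating each member by the median of all the others gives a mean absolute error of 0.7 kcal/mol, and 97% of the members come out within two kcal/mol. For this reaction, left out of the count, the card says 18.8 kcal/mol. Computed for this reaction itself, the barrier is 19.3 kcal/mol. Held against the range that eight in ten of the card's barriers fill, this barrier lies inside it. The estimate stands 0.5 kcal/mol too low, which is smaller than the 0.7 kcal/mol that the card errs by on the mean. At the saddle point, the card has C11-C2 between 1.76 Å and 1.84 Å in eight of ten reactions and estimates 1.79 Å; calculated: 1.81 Å; the card has C3-O1 between 1.86 Å and 1.92 Å in eight of ten reactions and estimates 1.90 Å; calculated: 1.89 Å.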